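`FC(F)(F)[C:8]1=[N:1][C@H:2](c2cccc(Cl)c2)[CH2:7]1`

A trifluoromethyl group sits on C8, the ring carbon that is double-bonded to N1. A meta-chlorophenyl group sits on C2, the ring carbon on the other side of N1, and C2 also carries one hydrogen and is drawn with a defined configuration. Between these two carbons lies C7, a methylene with two hydrogens and no other substituent. The step as drawn is `FC(F)(F)[C:8]1=[N:1][C@H:2](c2cccc(Cl)c2)[CH2:7]1>>FC(F)(F)[C:8](/[N:1]=[CH:2]\c1cccc(Cl)c1)=[CH2:7]`. The starting material is a ring of four atoms, N1, C2, C7 and C8, with one double bond in it. Nothing joins the molecule and nothing leaves it; the product is an isomer. C7-C2 breaks, and the ring opens into a chain. C7-C8 rises to a double bond, and C7 is now a terminal methylene. C8-N1 drops to a single bond, and C8 now bears nitrogen through that single bond. N1-C2 rises to a double bond, drawn in the (Z) form, and C2 is no longer a stereocentre.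

For this reaction's class there is a card (the numbers of one class's reactions, counted together), made from 40 reactions that we computed ourselves; as drawn, each is a four-electron ring opening of a 1-azetine; all of them start from a 1-azetine with a trifluoromethyl group at position 2 and a group at position 4; the card takes, of each reaction, the path that forms the new carbon-nitrogen double bond in the (Z) form. All energies here are electronic, at ωB97M-V/def2-TZVP//B3LYP-D3(BJ)/def2-SVP in the gas phase, and a barrier is measured from the minimum at the reactant end of the path. 39.2 kcal/mol is the card's median barrier, and 36.0 kcal/mol to 41.2 kcal/mol holds eight of ten of its barriers. With each member left out in turn, the median of the others misses its barrier by 1.6 kcal/mol on the mean and comes within two kcal/mol for 72% of them. This reaction's own estimate, made without it, is 39.2 kcal/mol. Computed for this reaction itself, the barrier is 39.2 kcal/mol. The range of eight in ten of the card's barriers has this one inside it. Estimate and calculation agree to the tenth, where the card's mean error is 1.6 kcal/mol. At the saddle point, eight of ten of the card's reactions show C7-C2 at 2.13 Å to 2.16 Å; estimate 2.15 Å, calculation 2.15 Å.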